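Let us start with what stands on the board. The dipole is `COC(=O)[N-:8][N+:4](C)=[CH2:5]`: a cationic N4 that carries a methyl group, a bare methylene end at C5, and an anionic N8 that bears a methyl carbamate. Its partner is `CO[C:6]#[C:1]C`, an alkyne with a methoxy group on C6 and a methyl group on C1. In the product `COC(=O)[N:8]1[N:4](C)[CH2:5][C:6](OC)=[C:1]1C` a five-membered ring has closed. C5-C6 forms and N8-C1 forms, C5-N4 drops to a single bond, and C6-C1 drops to a double bond.

What would we say with no computer at hand? The forecaster reasoned that the methoxy group should make C1 the nucleophilic end of the alkyne. It thought that the carbamate should damp N8 and push the reactivity toward C5. The forecaster judged that the pairing drawn here would be the mismatched one, and that this should add to the barrier. It also argued that a carbamate-stabilised dipole and the distortion cost of an alkyne would make the climb harder still. For the reaction energy the forecaster reasoned that two new sigma bonds should outweigh a weak pi bond and a charge-separated dipole, so that the ring closure would release a great deal of energy.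

Now we need a convention: what follows is electronic energy at ωB97M-V/def2-TZVP on geometries from B3LYP-D3(BJ)/def2-SVP in the gas phase wherever nothing else is named, with each barrier counted from the complex of the two partners. For this saddle point we write down a barrier in electronic energy above the complex of the two partners at ωB97M-V/def2-TZVP//B3LYP-D3(BJ)/def2-SVP in the gas phase that comes to 14.1 kcal/mol. On the height of the climb, the blind forecast of 19.0 kcal/mol for the barrier in electronic energy above the complex of the two partners at ωB97M-V/def2-TZVP//B3LYP-D3(BJ)/def2-SVP in the gas phase was 4.9 kcal/mol too high. The other end of the path gives a reaction energy in electronic energy between the minima at the two ends of the path at ωB97M-V/def2-TZVP//B3LYP-D3(BJ)/def2-SVP in the gas phase that comes to -62.2 kcal/mol. The blind forecast of -52.0 kcal/mol for the reaction energy in electronic energy between the minima at the two ends of the path at ωB97M-V/def2-TZVP//B3LYP-D3(BJ)/def2-SVP in the gas phase was 10.2 kcal/mol too high.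

The same saddle point can carry other labels, and we go through the kinds of energy in turn. With the vibrational ground state included, going from electronic energy to electronic energy with zero-point energy at B3LYP-D3(BJ)/def2-SVP in the gas phase moves the barrier, counted from the complex of the two partners, by 0.3 kcal/mol, which counts as about the same. One step on, going from electronic energy to enthalpy at B3LYP-D3(BJ)/def2-SVP in the gas phase moves the barrier, counted from the complex of the two partners, by 0.8 kcal/mol, which counts as about the same. Then comes the harmonic free energy: going from electronic energy to free energy (harmonic, 1 atm) at B3LYP-D3(BJ)/def2-SVP in the gas phase raises the barrier, counted from the complex of the two partners, by 3.7 kcal/mol. With the soft vibrations treated differently, going from electronic energy to free energy (low modes after Grimme, 1 atm) at B3LYP-D3(BJ)/def2-SVP in the gas phase raises the barrier, counted from the complex of the two partners, by 2.0 kcal/mol. The standard state of a free energy for dissolved species is a fixed reference concentration of one mole per litre in place of a reference pressure. With that state we have a barrier in free energy (low modes after Grimme, 1 M) above the complex of the two partners at ωB97M-V/def2-TZVP//B3LYP-D3(BJ)/def2-SVP in the gas phase that comes to 16.1 kcal/mol.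

Next we keep the geometries and change the method: on the geometries optimised at B3LYP-D3(BJ)/def2-SVP, the saddle point's and those of the minima on both sides, the barrier in electronic energy above the complex of the two partners in the gas phase comes to 10.5 kcal/mol at B3LYP-D3(BJ)/def2-SVP, 14.3 kcal/mol at M06-2X/6-311+G(d,p), 12.8 kcal/mol at M06-2X/6-31G(d), 15.4 kcal/mol at M06-2X/def2-TZVP and 14.1 kcal/mol at ωB97M-V/def2-TZVP. Last, the surroundings. For the polar medium, going from the gas phase to the SMD (solvation model based on density) continuum model of acetonitrile at B3LYP-D3(BJ)/def2-SVP, in electronic energy, raises the barrier, counted from the complex of the two partners, by 1.7 kcal/mol. For the other medium, going from the gas phase to the SMD (solvation model based on density) continuum model of toluene at B3LYP-D3(BJ)/def2-SVP, in electronic energy, moves the barrier, counted from the complex of the two partners, by 0.5 kcal/mol, which counts as about the same.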